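I take the drawing first: `Fc1ccccc1[C:4]#[N+:7][S-:2].C[CH:6]=[CH2:5]>>C[C@H:6]1[S:2][N:7]=[C:4](c2ccccc2F)[CH2:5]1`. C4 carries a phenyl ring with a fluorine on the ortho position. C4 is triple-bonded to N7, N7 carries the plus charge, and S2 on N7 carries the minus charge. On the propene side, C6 bears the methyl group and C5 is the bare methylene end. I commit to the bond changes. C4-C5 forms and S2-C6 forms. C4-N7 drops to a double bond and C5-C6 drops to a single bond. The product is a five-membered ring with sulfur and nitrogen side by side.

As drawn, from left to right, this step is a 1,3-dipolar cycloaddition of a nitrile sulfide to an alkene.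

Now the forecast, made from the structures alone. The forecaster reasoned that this dipole was high in energy and weakly stabilised. It thought the barrier should be low for this kind of step. The forecaster judged that the effects of the methyl group on C6 would roughly cancel. The fluorine was thought to ease the approach slightly. The forecaster expected a small cost from partly breaking the conjugation of the ring with the dipole. It reasoned that two strong new bonds in place of the alkene pi bond and the weak dipole pi system would release a large amount of energy.

I need a first number. The level is ωB97M-V/def2-TZVP//B3LYP-D3(BJ)/def2-SVP in the gas phase and the energies are given in electronic energy, unless something else is named; a barrier is counted from the separated molecules. The saddle point stands at a barrier in electronic energy above the separated molecules at ωB97M-V/def2-TZVP//B3LYP-D3(BJ)/def2-SVP in the gas phase that comes to 9.6 kcal/mol. The blind forecast of 11.5 kcal/mol for the barrier in electronic energy above the separated molecules at ωB97M-V/def2-TZVP//B3LYP-D3(BJ)/def2-SVP in the gas phase came out 1.9 kcal/mol too high, which counts as a hit.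

Now I walk through the kinds of energy. Zero-point energy is the vibrational energy a molecule keeps even at absolute zero. Next on the ladder is a barrier in electronic energy with zero-point energy above the separated molecules at ωB97M-V/def2-TZVP//B3LYP-D3(BJ)/def2-SVP in the gas phase that comes to 10.6 kcal/mol. Enthalpy gives a barrier in enthalpy above the separated molecules at ωB97M-V/def2-TZVP//B3LYP-D3(BJ)/def2-SVP in the gas phase that comes to 10.1 kcal/mol. Going from electronic energy to enthalpy at B3LYP-D3(BJ)/def2-SVP in the gas phase moves the barrier, counted from the separated molecules, by 0.5 kcal/mol, which counts as about the same. Free energy gives a barrier in free energy (harmonic, 1 atm) above the separated molecules at ωB97M-V/def2-TZVP//B3LYP-D3(BJ)/def2-SVP in the gas phase that comes to 22.6 kcal/mol. Going from electronic energy to free energy (harmonic, 1 atm) at B3LYP-D3(BJ)/def2-SVP in the gas phase raises the barrier, counted from the separated molecules, by 13.0 kcal/mol. With the low modes treated after Grimme, I read a barrier in free energy (low modes after Grimme, 1 atm) above the separated molecules at ωB97M-V/def2-TZVP//B3LYP-D3(BJ)/def2-SVP in the gas phase that comes to 23.2 kcal/mol. For the other standard state I have a barrier in free energy (harmonic, 1 M) above the separated molecules at ωB97M-V/def2-TZVP//B3LYP-D3(BJ)/def2-SVP in the gas phase that comes to 20.7 kcal/mol. That state with the Grimme treatment leaves a barrier in free energy (low modes after Grimme, 1 M) above the separated molecules at ωB97M-V/def2-TZVP//B3LYP-D3(BJ)/def2-SVP in the gas phase that comes to 21.3 kcal/mol.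

I keep the geometries and swap the method. On the geometries optimised at B3LYP-D3(BJ)/def2-SVP, the saddle point's and those of the minima on both sides, the barrier in electronic energy above the separated molecules in the gas phase comes to 5.4 kcal/mol at B3LYP-D3(BJ)/def2-SVP, 13.2 kcal/mol at B3LYP/6-31G(d), 7.6 kcal/mol at B3LYP-D3(BJ)/def2-TZVP, 9.1 kcal/mol at ωB97X-D/def2-SVP and 9.6 kcal/mol at ωB97M-V/def2-TZVP. I take the shifts one at a time. In electronic energy in the gas phase, the change from B3LYP-D3(BJ)/def2-SVP to B3LYP/6-31G(d)//B3LYP-D3(BJ)/def2-SVP raises the barrier, counted from the separated molecules, by 7.9 kcal/mol. In electronic energy in the gas phase, the change from B3LYP-D3(BJ)/def2-SVP to B3LYP-D3(BJ)/def2-TZVP//B3LYP-D3(BJ)/def2-SVP raises the barrier, counted from the separated molecules, by 2.2 kcal/mol. In electronic energy in the gas phase, the change from B3LYP-D3(BJ)/def2-SVP to ωB97X-D/def2-SVP//B3LYP-D3(BJ)/def2-SVP raises the barrier, counted from the separated molecules, by 3.7 kcal/mol.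

Where does the step lead? The path ends with a reaction energy of -45.6 kcal/mol in electronic energy between the minima at the two ends of the path at ωB97M-V/def2-TZVP//B3LYP-D3(BJ)/def2-SVP in the gas phase. The geometry's own method gives a reaction energy of -35.9 kcal/mol in electronic energy between the minima at the two ends of the path at B3LYP-D3(BJ)/def2-SVP in the gas phase. The two sides show a reaction energy of -53.3 kcal/mol in electronic energy between the separate, relaxed molecules of the two sides at ωB97M-V/def2-TZVP//B3LYP-D3(BJ)/def2-SVP in the gas phase. Turning to the energy released, the blind forecast of -49.0 kcal/mol for the reaction energy in electronic energy between the separate, relaxed molecules of the two sides at ωB97M-V/def2-TZVP//B3LYP-D3(BJ)/def2-SVP in the gas phase came out 4.3 kcal/mol too high.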